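Two bonds have to be made in `O=[C:3]=[CH:7]Br.FC[CH:2]=[O:4]>>O=[C:3]1[C@H:7](Br)[C@H:2](CF)[O:4]1`: C7-C2 and C3-O4. The step drawn here, read from left to right, is a [2+2] cycloaddition of a ketene with a carbonyl compound to a beta-lactone. No bond has to be broken outright as drawn: C7-C3 drops to a single bond, and C2-O4 drops to a single bond. The ketene `O=[C:3]=[CH:7]Br` is bromoketene. Its central carbon, C3, carries a terminal oxygen through one double bond and is joined to C7 through a second double bond. C7 bears one hydrogen and one bromine atom. The carbonyl compound `[O:4]=[CH:2]CF` is fluoroacetaldehyde, an aldehyde with C2 as its carbonyl carbon and O4 as its carbonyl oxygen. C2 bears one hydrogen and a fluoromethyl group; the fluorine stands on the methylene carbon of that group, which carries no label and lies outside the list of changing bonds. Each partner contributes one carbon to the new carbon-carbon bond, C7-C2, and the other new bond, C3-O4, joins the central carbon of the ketene to the aldehyde oxygen. New in the product, `O=[C:3]1[O:4][C@@H:2](CF)[C@H:7]1Br`, is a four-membered ring of C3, C7, C2 and O4. C3 now bears the carbonyl oxygen of the ring, C7 the bromine, C2 the fluoromethyl group, and O4 links C2 to C3. Both C7 and C2 are drawn as stereocentres in the product, each with a defined configuration, and each keeps its one hydrogen. Counted from the separated molecules: electronic energies, gas phase, geometries from B3LYP-D3(BJ)/def2-SVP throughout. Between B3LYP-D3(BJ)/def2-SVP and ωB97M-V/def2-TZVP this step's barrier moves by +4.0 kcal/mol: from 15.4 kcal/mol to 19.4 kcal/mol. That move has a median of +4.8 kcal/mol in its class (357 steps computed alike) and runs from +3.5 kcal/mol to +6.6 kcal/mol in eight of ten: this step lies inside that span. Add the class's median to a barrier at B3LYP-D3(BJ)/def2-SVP: in eight of ten or more of these steps the sum lay within 1.8 kcal/mol of the barrier at ωB97M-V/def2-TZVP; on a next step of the class allow for as much. Held against this step: the sum, 20.2 kcal/mol, lies 0.8 kcal/mol from the barrier at ωB97M-V/def2-TZVP, 19.4 kcal/mol: inside the allowance.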